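Start with the bonds that have to change, here in the reaction as drawn: `CO[C@@H:3]1[C:6](=O)[CH:9]=[C:4]1c1ccc(C#N)cc1>>CO/[CH:3]=[C:4](\c1ccc(C#N)cc1)[CH:9]=[C:6]=O`. Look at the ring of the reactant, and you count four atoms in it: C3, C6, C9 and C4. C3 carries the methoxy group, C6 the carbonyl oxygen, and C4 the phenyl ring with its cyano group. What has to go? C6-C3 breaks, and that opens the ring. What happens to the bonds that remain? In the drawing, C6-C9 rises to a double bond, and C4-C3 rises to a double bond, while C9-C4 drops to a single bond. C6 thus ends up with double bonds to C9 and to its oxygen.

As drawn, from left to right, this step is an electrocyclic ring opening of a cyclobutenone to a vinylketene.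

Now for your questions. How high is the climb from the reactant to the saddle point? And when somebody quotes "the barrier", which number do they mean? Let us fix a convention: the setting, unless another is named: electronic energy, ωB97M-V/def2-TZVP//B3LYP-D3(BJ)/def2-SVP, the gas phase; a barrier is measured from the reactant at its lowest located minimum. For this step, the calculation gives a 25.2 kcal/mol barrier in electronic energy above the reactant at its lowest located minimum at ωB97M-V/def2-TZVP//B3LYP-D3(BJ)/def2-SVP in the gas phase.

Now walk away from the bare electronic energy, one kind at a time. What does the zero point do? You get a 23.5 kcal/mol barrier in electronic energy with zero-point energy above the reactant at its lowest located minimum at ωB97M-V/def2-TZVP//B3LYP-D3(BJ)/def2-SVP in the gas phase. Next on the ladder stands a 23.6 kcal/mol barrier in enthalpy above the reactant at its lowest located minimum at ωB97M-V/def2-TZVP//B3LYP-D3(BJ)/def2-SVP in the gas phase.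

The free energy of activation is the difference in Gibbs free energy between the saddle point and the starting minimum, at a stated temperature and standard state.

For that quantity, you read a 23.3 kcal/mol barrier in free energy (harmonic, 1 atm) above the reactant at its lowest located minimum at ωB97M-V/def2-TZVP//B3LYP-D3(BJ)/def2-SVP in the gas phase. And with another treatment of the low modes? You then have a 23.4 kcal/mol barrier in free energy (low modes after Grimme, 1 atm) above the reactant at its lowest located minimum at ωB97M-V/def2-TZVP//B3LYP-D3(BJ)/def2-SVP in the gas phase. Swap the standard state and you arrive at a 23.4 kcal/mol barrier in free energy (low modes after Grimme, 1 M) above the reactant at its lowest located minimum at ωB97M-V/def2-TZVP//B3LYP-D3(BJ)/def2-SVP in the gas phase. The harmonic treatment at that standard state gives a 23.3 kcal/mol barrier in free energy (harmonic, 1 M) above the reactant at its lowest located minimum at ωB97M-V/def2-TZVP//B3LYP-D3(BJ)/def2-SVP in the gas phase.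

Now hold the geometries fixed and swap the method. The barrier in electronic energy above the reactant at its lowest located minimum in the gas phase, always with the saddle point and the minima on both sides as optimised at B3LYP-D3(BJ)/def2-SVP, comes to 21.4 kcal/mol at B3LYP-D3(BJ)/def2-SVP, 22.2 kcal/mol at B3LYP/6-31G(d), 23.7 kcal/mol at PBE0-D3(BJ)/def2-SVP and 25.2 kcal/mol at ωB97M-V/def2-TZVP. How do the others compare with the method that produced the geometries? With B3LYP-D3(BJ)/def2-SVP as the reference, B3LYP/6-31G(d)//B3LYP-D3(BJ)/def2-SVP moves the barrier, counted from the reactant at its lowest located minimum, by no more than 0.8 kcal/mol, which counts as about the same, in electronic energy in the gas phase. In the second comparison, with B3LYP-D3(BJ)/def2-SVP as the reference, PBE0-D3(BJ)/def2-SVP//B3LYP-D3(BJ)/def2-SVP gives a barrier, counted from the reactant at its lowest located minimum, that is 2.3 kcal/mol higher, in electronic energy in the gas phase.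

Where does the step lead? It leads to the open chain `CO/C=C(/C=C=O)c1ccc(C#N)cc1`. One calculation finds a reaction energy in electronic energy between the minima at the two ends of the path at B3LYP-D3(BJ)/def2-SVP in the gas phase that comes to -2.4 kcal/mol. The other step-end figure is a reaction energy in electronic energy between the minima at the two ends of the path at ωB97M-V/def2-TZVP//B3LYP-D3(BJ)/def2-SVP in the gas phase that comes to -0.1 kcal/mol.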